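Which molecules stand on the two sides of the step `C[C:7](C)=[C:6]=O.FC(F)[C:2]#[CH:4]>>C[C:7]1(C)[C:6](=O)[C:2](C(F)F)=[CH:4]1`, and which bonds separate them? As drawn, from left to right, this step is a [2+2] cycloaddition of a ketene with an alkyne to a cyclobutenone. C7, the end carbon of the ketene, carries two methyl groups, and C6, its central carbon, carries the oxygen atom. At the alkyne, C2 carries a difluoromethyl group and C4 carries a hydrogen atom, which makes C4 the terminal carbon. On the left stand two molecules: `C[C:7](C)=[C:6]=O` is dimethylketene, with a double bond C7-C6 and a second double bond from C6 to oxygen, and `[CH:4]#[C:2]C(F)F` is a terminal alkyne with a triple bond C2-C4. On the right stands one molecule, `C[C:7]1(C)[CH:4]=[C:2](C(F)F)[C:6]1=O`, a cyclobutenone with its ketone group at C6. Two bonds form. The new bond C7-C4 links the carbon with the two methyl groups to the alkyne carbon with the hydrogen atom, and the new bond C6-C2 links the carbon with the oxygen atom to the alkyne carbon with the difluoromethyl group. C7-C6 drops to a single bond, and C2-C4 goes from triple to double. The ring of the product is built from C7, C6, C2 and C4. Throughout this class two molecules become one; each reaction energy is the difference between the separate, relaxed molecules of the two sides: what the product side has, less what the reactant side has; geometries, harmonic frequencies and energies are all computed at B3LYP-D3(BJ)/def2-SVP in the gas phase. This step has an electronic reaction energy of -48.4 kcal/mol; with zero-point energy it stands at -44.6 kcal/mol: a correction of +3.8 kcal/mol. Zero-point energy is what vibrations hold even at absolute zero; two molecules end as one, so free motion has turned into further vibrations, and the product side holds more zero-point energy. Over all 22,029 computed steps in which two molecules become one, whatever their class, none larger than 28 non-hydrogen atoms, +4.5 kcal/mol is the median correction, and from +3.4 kcal/mol to +5.6 kcal/mol lie four in five; so a step of no known class is estimated by its electronic reaction energy plus 4.5 kcal/mol, with 1.1 kcal/mol as the margin. That count is mostly of cycloadditions, though, and a whole class of any kind can lie outside its margin. Narrowed to this class (76 counted steps) the median correction is +4.0 kcal/mol and four in five fall between +3.5 kcal/mol and +5.2 kcal/mol; the step told here stands inside that range. The class's rule gives a further step's reaction energy with zero-point energy as its electronic reaction energy plus 4.0 kcal/mol, give or take 1.2 kcal/mol (how far that range reaches from its median); the two margins come from how far the corrections scatter; the error of the level itself is in neither. Worked on this step, the rule by the count of molecules gives -43.9 kcal/mol; computed: -44.6 kcal/mol; 0.7 kcal/mol apart, inside the count's margin of 1.1 kcal/mol. The class's rule yields -48.4 kcal/mol plus 4.0 kcal/mol, that is -44.4 kcal/mol, and leaves 0.2 kcal/mol to the computed -44.6 kcal/mol: inside the class's margin of 1.2 kcal/mol; on this step the class's rule is the closer of the two.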